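The forecaster could see the structures, the bonds that change, the level, the medium and the question asked; it could see no number from the calculation. The step as drawn is `O=[N+]([O-])c1ccc([C:1]([CH:2]=[CH2:4])=[N+:5]=[N-:7])cc1>>O=[N+]([O-])c1ccc([C:1]2=[CH:2][CH2:4][N:7]=[N:5]2)cc1`. As drawn, from left to right, this step is a 1,5-electrocyclisation of a vinyldiazo compound to a 3H-pyrazole.

Start with what the drawing gives. C1 holds three things: the benzene ring, the vinyl group made of C2 and C4, and the diazo group made of N5 and N7. The nitro group stands para to C1 on that benzene ring, and none of its bonds change. The open chain ends in C4 at one side and N7 at the other. The product has a five-membered ring with two neighbouring nitrogens.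

To get there, C4-N7 forms. C4-C2 and C1-N5 drop to single bonds, and C2-C1 rises to a double bond. C4 starts as the methylene end of an alkene and finishes as a ring methylene, with its two hydrogens in place on both sides. C2 keeps its one hydrogen.

The forecaster pictured the chain bending until its two ends could meet. The forecaster reasoned that the nitro group would pull charge from C1 into the benzene ring and steady the open diazo compound. It reasoned that this help would be lost in the product, so the barrier should sit somewhat above that of the compound without a nitro group. The forecaster judged that this penalty should stay limited, since the closure would be intramolecular and would form a strong carbon-nitrogen bond. The forecaster concluded that the barrier would be the usual one for closures of this kind.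

The forecaster expected the new bond to be partly formed at the saddle point and still stretched beyond a finished single bond. The forecaster reasoned that the closure would release energy and give a closed ring. The forecaster concluded that the saddle point would show moderate twisting with partial pyramidal character at C4, and that the transition state would be central.

Now to the calculation. The saddle point connecting the two structures has a single imaginary frequency of 526i cm-1. Along the path the bonds change in one stage.

Energies come next, and they need a convention. Unless something else is named, an energy here is an enthalpy at ωB97M-V/def2-TZVP on geometries from B3LYP-D3(BJ)/def2-SVP in the gas phase, and a barrier is counted from the minimum at the reactant end of the path.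

Anyone choosing a reaction medium would ask about that first. Going from the gas phase to the SMD (solvation model based on density) continuum model of acetonitrile at B3LYP-D3(BJ)/def2-SVP, in electronic energy, moves the barrier, counted from the reactant at its lowest located minimum, by 0.8 kcal/mol, which counts as about the same. Going from the gas phase to the SMD (solvation model based on density) continuum model of toluene at B3LYP-D3(BJ)/def2-SVP, in electronic energy, moves the barrier, counted from the reactant at its lowest located minimum, by 0.5 kcal/mol, which counts as about the same.

Then comes the question of how high the climb is. With the saddle point and the minima on both sides kept as optimised at B3LYP-D3(BJ)/def2-SVP, the barrier in enthalpy above the minimum at the reactant end of the path in the gas phase comes to 22.6 kcal/mol at B3LYP-D3(BJ)/def2-SVP, 24.4 kcal/mol at M06-2X/6-31G(d), 24.1 kcal/mol at ωB97X-D/6-311+G(d,p), 24.9 kcal/mol at ωB97X-D/def2-TZVP and 23.4 kcal/mol at ωB97M-V/def2-TZVP. The blind forecast of 18.0 kcal/mol for the barrier in enthalpy above the minimum at the reactant end of the path at ωB97M-V/def2-TZVP//B3LYP-D3(BJ)/def2-SVP in the gas phase was 5.4 kcal/mol too low.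

Across the whole step, from open chain to ring, the calculation gives a reaction energy of -14.1 kcal/mol in enthalpy between the minima at the two ends of the path at ωB97M-V/def2-TZVP//B3LYP-D3(BJ)/def2-SVP in the gas phase.

Next is the geometry at the top of the climb, starting with the new bond. The optimised saddle point has C4-N7 measuring 2.18 Å at the transition state. The forecast of 2.10 Å for C4-N7 was 0.08 Å too short, which counts as a hit. The closed ring has C4-N7 measuring 1.47 Å at the product end of the path.

Lengths give only part of the view, so charges and bond orders come in here. The charges are IAO charges and the bond orders are of Wiberg's kind, in the IAO basis, at B3LYP-D3(BJ)/def2-SVP. The two atoms being joined start out as C4 with a charge of -0.31 e at the reactant end of the path and N7 with a charge of -0.08 e. At the saddle point the computed structure has C4 with a charge of -0.32 e at the transition state and N7 with a charge of -0.07 e.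

How much of each bond change has happened at that point? The carbon framework shows a bond order of 0.44 for C4-N7, a bond order of 1.46 for C4-C2 and a bond order of 1.39 for C2-C1. The nitrogen pair comes in with a bond order of 2.13 for N5-N7. C4-N7 has covered 40% of the way to its product bond order. The blind forecast that the transition state would be central does not hold: the transition state is early.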